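The question is how high the barrier of the step `Cc1n[nH]c(C)c1C[N@H+:8](Cc1c(C)nn(Cc2ccccc2)c1C)[C@:11](Oc1ccccc1)(OC(C)(C)C)[O-:7].c1ccc[nH:10][c:4]1=[O:3]>>c1(n(nc(c1C[N:8](Cc1c(C)[nH]nc1C)[C@:11](OC(C)(C)C)([OH:7])Oc1ccccc1)C)Cc1ccccc1)C.c1[c:4]([n:10]ccc1)[OH:3]` is, and how long O7-H10 and N8-H8 are at its transition state. A forecaster answering blind could see the structures, the bonds that change, the level, the medium and what was asked; it could see no number of the calculation.

The step is a proton relay by way of 2-pyridone which converts a zwitterionic tetrahedral adduct into the neutral form.

The drawing can be read as follows. In the substrate C11 carries four groups: O7, a phenoxy group, a tert-butoxy group and N8. N8 bears H8 and a formal positive charge, and O7 bears a formal negative charge. N8 also bears two methylene groups that link it to dimethylpyrazole rings, one of them with a benzyl group on a ring nitrogen. The pyridone has H10 on its ring nitrogen N10, and its oxygen O3 is double-bonded to C4, the ring atom next to N10. Two bonds form, O7-H10 and H8-O3, and two break, N8-H8 and N10-H10. In the products N8 is neutral, O7 is a hydroxy group on C11, and the second molecule is the hydroxypyridine with the former H8 on O3.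

The forecaster reasoned that charge separation across only two atoms would be very costly in the gas phase. It expected O7 to be a strongly basic alkoxide and the N8 centre to be unusually acidic. The forecaster assumed that the pyridone would be pre-organised beside the substrate and that little reorganisation would be needed. From these points it judged what the barrier should be. The forecaster expected the strongly basic alkoxide to pull H10 toward O7 at the saddle point. It pictured H8 as less moved from N8, with N8-H8 only moderately stretched as the developing oxygen anion at O3 drew the proton away.

A neural network potential named OrbMol v2 supplied both geometries and energies.

The measure is gas-phase free energy (low modes after Grimme, 298 K, 1 atm), from the path's first minimum; at the reactant end the molecules form a single complex.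

For this step the computation yields a barrier of 4.1 kcal/mol; the blind guess of 2.5 kcal/mol for the barrier proved 1.6 kcal/mol too low. Only one starting arrangement and conformer of the partners was followed.

Now the geometry, beginning with the two pictures on either side of the saddle point. In the reactant the two bonds that break show N8-H8 of length 1.04 Å at the path's reactant end and N10-H10 measuring 1.04 Å at the reactant end. In the product the two bonds that form show O7-H10 at 1.00 Å at the product end and H8-O3 measuring 1.00 Å at the product end.

The saddle point comes next, and the pyridone's two bonds to hydrogen are the place to begin. The computed structure has N10-H10 at 1.52 Å at the transition state and H8-O3 measuring 1.33 Å at the saddle point. The bond orders are Wiberg's, by GFN2-xTB. On that scale the same two bonds carry an N10-H10 bond order of 0.20 at the saddle point and an H8-O3 bond order of 0.32. Two carbon-oxygen bonds belong to this picture as well, with an O3-C4 bond order of 1.32 and a C11-O7 bond order of 1.07.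

On the substrate side, the oxygen O7 comes into view, and the saddle point has O7-H10 at 1.06 Å in the transition structure.

The guess of 1.20 Å for O7-H10 was 0.14 Å too long.

The same picture carries an O7-H10 bond order of 0.66. At the nitrogen N8 the computed structure has an N8-H8 bond order of 0.55. The remaining length is N8-H8 measuring 1.19 Å in the transition structure; the guess of 1.18 Å for N8-H8 was 0.01 Å too short. The potential mimics ωB97M-V/def2-TZVPD. One shift fitted to DFT on similar steps lowered the energy of the saddle point by three tenths of a kcal/mol.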